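Two bonds have to be made in `COC(=O)[C:3]#[N+:4][N-:6]C.CC[N:5]=[C:9]=[S:8]>>CC/[N:5]=[c:9]1/[n:6](C)[n:4][c:3](C(=O)OC)[s:8]1`: C3-S8 and N6-C9. The drawing shows no bond that breaks outright.

As drawn, from left to right, this step is a 1,3-dipolar cycloaddition of a nitrile imine to an isothiocyanate.

C3 carries the ester group and N6 the methyl group, with N4 between them. In the second molecule C9 stands between S8 and N5, and N5 bears the ethyl group. With C3-S8 and N6-C9 in place, a five-membered ring closes from C3, N4, N6, C9 and S8, and N5 stays outside it, doubly bound to C9 as drawn. In the same step S8-C9 drops to a single bond, and C3-N4 drops from a triple to a double bond.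

The saddle point of this step and the minima on both sides were optimised at B3LYP-D3(BJ)/def2-SVP, and every other level in this discussion is a single point on those structures. The discussion ranks no level; it sets out numbers for one saddle point. How high is the barrier at the geometry's own level? What do the other levels make of the same structures, and what do they make of the reaction energy?

Here the level is B3LYP-D3(BJ)/def2-SVP in the gas phase, energies are told in electronic energy and a barrier is measured from the separated molecules, save where something else is named. For the closure drawn above, one set of structures, the saddle point and the minima on both sides as optimised at B3LYP-D3(BJ)/def2-SVP, gives a barrier in electronic energy above the separated molecules in the gas phase of 8.1 kcal/mol at B3LYP-D3(BJ)/def2-SVP, 15.3 kcal/mol at B3LYP/6-31G(d), 15.5 kcal/mol at B3LYP/def2-SVP, 7.9 kcal/mol at B3LYP-D3(BJ)/6-31G(d), 11.2 kcal/mol at B3LYP-D3(BJ)/def2-TZVP and 15.0 kcal/mol at M06-2X/def2-TZVP.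

The two sides of the reaction carry their own set of numbers. At the geometry's own level the step has a -59.8 kcal/mol reaction energy in electronic energy between the separate, relaxed molecules of the two sides at B3LYP-D3(BJ)/def2-SVP in the gas phase. Next in the sequence stand a -51.5 kcal/mol reaction energy in electronic energy between the separate, relaxed molecules of the two sides at B3LYP/6-31G(d)//B3LYP-D3(BJ)/def2-SVP in the gas phase and a -51.0 kcal/mol reaction energy in electronic energy between the separate, relaxed molecules of the two sides at B3LYP/def2-SVP//B3LYP-D3(BJ)/def2-SVP in the gas phase. Then come a -60.3 kcal/mol reaction energy in electronic energy between the separate, relaxed molecules of the two sides at B3LYP-D3(BJ)/6-31G(d)//B3LYP-D3(BJ)/def2-SVP in the gas phase and a -55.0 kcal/mol reaction energy in electronic energy between the separate, relaxed molecules of the two sides at B3LYP-D3(BJ)/def2-TZVP//B3LYP-D3(BJ)/def2-SVP in the gas phase. The remaining level gives a -61.5 kcal/mol reaction energy in electronic energy between the separate, relaxed molecules of the two sides at M06-2X/def2-TZVP//B3LYP-D3(BJ)/def2-SVP in the gas phase.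

Each barrier can now be set against the value at the geometry's own level, with the levels in the same sequence. Beginning with the level named first, going from B3LYP-D3(BJ)/def2-SVP to B3LYP/6-31G(d)//B3LYP-D3(BJ)/def2-SVP, in electronic energy in the gas phase, raises the barrier, counted from the separated molecules, by 7.2 kcal/mol. For the second, going from B3LYP-D3(BJ)/def2-SVP to B3LYP/def2-SVP//B3LYP-D3(BJ)/def2-SVP, in electronic energy in the gas phase, raises the barrier, counted from the separated molecules, by 7.4 kcal/mol.

The third and fourth levels keep the method of the geometry's level and change the basis set. With the first of these, going from B3LYP-D3(BJ)/def2-SVP to B3LYP-D3(BJ)/6-31G(d)//B3LYP-D3(BJ)/def2-SVP, in electronic energy in the gas phase, moves the barrier, counted from the separated molecules, by 0.2 kcal/mol: the two values count as about the same. With the second, going from B3LYP-D3(BJ)/def2-SVP to B3LYP-D3(BJ)/def2-TZVP//B3LYP-D3(BJ)/def2-SVP, in electronic energy in the gas phase, raises the barrier, counted from the separated molecules, by 3.1 kcal/mol.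

The final level carries a different name on both counts, and there going from B3LYP-D3(BJ)/def2-SVP to M06-2X/def2-TZVP//B3LYP-D3(BJ)/def2-SVP, in electronic energy in the gas phase, raises the barrier, counted from the separated molecules, by 6.9 kcal/mol.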